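The reactant `C[Si](C)(C)C[C@H:6]1[CH:9]=[CH:7][CH2:5][O:4][C:1]1=O` has a ring of six atoms: C1, C6, C9, C7, C5 and O4. C1 is the carbonyl carbon of a cyclic ester and is joined to the ring oxygen O4. O4 is joined in turn to the methylene carbon C5, and C5 stands next to the ring double bond between C7 and C9. C6 is the one ring carbon with a substituent. It carries a trimethylsilylmethyl group, so that a methylene group links the silicon to the ring, and it stands between the carbonyl carbon C1 and the alkene carbon C9.

The step drawn here, read from left to right, is a retro-hetero-Diels-Alder loss of carbon dioxide from a 3,6-dihydro-2-pyranone to a diene.

The drawn structures show what has to happen to these atoms. Two ring bonds break, C6-C1 and C5-O4. C1 and O4 leave with the carbonyl oxygen as carbon dioxide `O=[C:1]=[O:4]`, and O4-C1 rises to a double bond. The four carbons C6, C9, C7 and C5 remain as the diene `[CH2:5]=[CH:7]/[CH:9]=[CH:6]/C[Si](C)(C)C`, which keeps the trimethylsilylmethyl group on C6. In that chain C6-C9 rises to a double bond, C7-C5 rises to a double bond, and C9-C7 drops to a single bond.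

From these structures alone, one would expect both ring bonds to open in a single event, through one transition state and with no intermediate. The forecaster reasoned that the two breaking bonds would differ. Stretching C5-O4 should build allyl-cation character on C5, C7 and C9 and carboxylate-like character on the O4-C1 fragment. The forecaster concluded that C5-O4 should lengthen ahead of C6-C1, and that C6-C1 would be pulled along once the diene began to form. The forecaster mistakenly thought that the nearby silicon would stabilise negative charge building at C6; the silicon is β to C6, and so is placed to stabilise positive charge there. The forecaster argued that sigma-bond character in both bonds would have to be given up before the new pi system compensated, and that the transition state should therefore lie at a central position. It judged that the barrier would be that of a thermal ring opening of such a lactone, lowered somewhat by the silyl group.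

The path can now be followed from the reactant end, under two conventions. Barriers are counted from the minimum at the reactant end of the path; unless something else is named they are given in electronic energy, in the gas phase, at B3LYP-D3(BJ)/def2-SVP. Bond orders are Wiberg bond orders in the IAO basis.

The first place to look along the path is the pair of ring bonds that break. 23% into the stretch of the path in which the bonds change, the electronic energy at B3LYP-D3(BJ)/def2-SVP in the gas phase stands at 25.1 kcal/mol above the minimum at the reactant end of the path; C6-C1 is 1.62 Å long (bond order 0.85), C5-O4 is 1.86 Å long (0.69).

Where in this stretch does the highest point of the path come? The transition state comes at 49% of the stretch of the path in which the bonds change. And how high does that saddle point stand? The saddle point carries a 36.6 kcal/mol barrier in electronic energy above the minimum at the reactant end of the path at B3LYP-D3(BJ)/def2-SVP in the gas phase. Beside it stands a 42.4 kcal/mol barrier in electronic energy above the minimum at the reactant end of the path at ωB97M-V/def2-TZVP//B3LYP-D3(BJ)/def2-SVP in the gas phase. On the height of the saddle point, the blind forecast of 36.0 kcal/mol for the barrier in electronic energy above the minimum at the reactant end of the path at B3LYP-D3(BJ)/def2-SVP in the gas phase came out 0.6 kcal/mol too low, which counts as a hit.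

Do the two ring bonds change together or one after the other? Each bond can be followed to the midpoint of its own change. C5-O4 reaches half of its change at 40% of the stretch of the path in which the bonds change. C6-C1 reaches half of its change at 54% of that stretch. At the transition state, C5-O4 is further along than C6-C1. The blind forecast that the transition state would be central holds: judged by how far the bond changes have come, the transition state is central. On the sequence of the two bonds, the forecast that C5-O4 would change before C6-C1 along the path has the numbers leaning in its favour: they put C5-O4 ahead, though not by enough on every measure for a firm call. As for the course of the path as a whole, the forecast that the path would run in one stage holds: along the path the bonds change in one stage.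

One more look at the two ring bonds belongs right beside the saddle point. 50% into the stretch of the path in which the bonds change, the electronic energy at B3LYP-D3(BJ)/def2-SVP in the gas phase stands at 36.6 kcal/mol above the minimum at the reactant end of the path; C6-C1 is 1.85 Å long (bond order 0.53), C5-O4 is 2.11 Å long (0.30). At 50% of that stretch the path is not yet at its end: the energy there lies 40.8 kcal/mol above the minimum at the product end of the path. The step as a whole carries a -4.2 kcal/mol reaction energy in electronic energy between the minima at the two ends of the path at B3LYP-D3(BJ)/def2-SVP in the gas phase.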